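`C[Si](C)(C)[C:4](=[CH2:9])[CH-:7][N+:1]#[C:2]C>>C[Si](C)(C)[C:4]1=[CH:7][N:1]=[C:2](C)[CH2:9]1`

`CC(C)(C)[C:4](=[CH2:9])[CH-:7][N+:1]#[C:2]C>>CC(C)(C)[C:4]1=[CH:7][N:1]=[C:2](C)[CH2:9]1`

One class holds both reactions shown: taken from left to right as drawn, either one is a 1,5-electrocyclisation of a C-vinyl nitrile ylide.

In the trimethylsilyl member C4 bears a trimethylsilyl group through silicon; in the tert-butyl member the same atom bears a tert-butyl group through its central carbon, and that group is the single change between the two reactions. The left-hand side of each reaction is an open chain: the terminal methylene carbon C9 is double-bonded to C4, C4 is bonded to C7 with its formal negative charge, C7 to N1 with its formal positive charge, and N1 is triple-bonded to C2, which carries a methyl group. The right-hand side of each is a neutral five-membered ring with one nitrogen atom. Its ring atoms, in sequence, are C4, C7, N1, C2 and C9. The right-hand side has one bond that the left-hand side lacks: C2-C9, the new bond that closes the ring. No link between two atoms is gone. C4-C9 drops to a single bond, C7-C4 rises to a double bond, and C2-N1, triple on the left-hand side, is a double bond on the right-hand side. The formal charges on C7 and N1 are gone. The changed group stands directly on C4, an atom whose bonds change, on both sides of each reaction.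

The reaction energies compared come from the single level B3LYP-D3(BJ)/def2-SVP, for the gas phase; the four numbers rest on the structures optimised at B3LYP-D3(BJ)/def2-SVP, on which the harmonic frequencies are computed at the same level; for both members the reaction energy is taken between the reactant and the product, each at its lowest located minimum, right-hand side less left-hand side; two reaction energies within 1.0 kcal/mol of each other are too close to call; otherwise the more negative one is named as the lower; the conditions behind a free energy are an ideal gas at 1 atm for each molecule, and 298.15 K. In electronic energy, -42.3 kcal/mol is computed as the reaction energy of the trimethylsilyl member, -43.9 kcal/mol as that of the tert-butyl member; the tert-butyl member's reaction energy is the lower of the two, by 1.6 kcal/mol. In free energy the trimethylsilyl member shows a reaction energy of -40.1 kcal/mol, the tert-butyl member one of -40.8 kcal/mol: too close to call, the difference being 0.7 kcal/mol. On paper, the tert-butyl member's reaction forwards and the trimethylsilyl member's backwards add up to an exchange, whose energy is the tert-butyl member's reaction energy less the trimethylsilyl member's. From electronic energy to free energy, +2.2 kcal/mol is the shift of the trimethylsilyl member's reaction energy and +3.1 kcal/mol that of the tert-butyl member's; that takes the difference from -1.6 kcal/mol to -0.7 kcal/mol: a change of 0.9 kcal/mol. For this class the count runs over 121 pairs, which draw on 108 reactions: a reaction energy shifts by 3.9 kcal/mol in the median, a difference by 0.7 kcal/mol (sizes only); eight in ten differences change by 1.1 kcal/mol at most; a lower member can be named in electronic energy in 82 pairs: in free energy the same member is lower in 79, the other in none, and the call is too close in 3; this pair was itself counted for the class. If a pair is a new one of this class, carry the difference in electronic energy over unchanged; eight times out of ten the difference in free energy lies within 1.1 kcal/mol of that; the lower member stays the lower in 79 of 82 pairs that can be ranked; a difference changes by 0.7 kcal/mol in the median, a reaction energy on its own shifts by 3.9 kcal/mol: at least twice as much; the accuracy of the harmonic treatment is not what these counts test. For this pair the rule is off by 0.9 kcal/mol, a miss within the 1.1 kcal/mol that covers eight pairs in ten; the ranking that can be given in electronic energy, with the tert-butyl member lower, is too close to call in free energy.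

How often such an estimate holds was counted on some computed cases of the class; for further cases it may hold less often.

The electronic reaction energies are better taken from ωB97M-V/def2-TZVP, which on the same geometries gives -52.1 kcal/mol for the trimethylsilyl member and -52.4 kcal/mol for the tert-butyl member. By those values the two reaction energies are too close to rank.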